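The ring of `CC(C)(C)C1=C(C(F)(F)F)OC(=O)C1=O` has five atoms and carries a tert-butyl group and a trifluoromethyl group on neighbouring carbons. With labels, the step reads `CC(C)(C)[C:2]1=[C:6](C(F)(F)F)[O:9][C:4](=[O:8])[C:3]1=[O:1]>>CC(C)(C)[C:2]([C:6](C(F)(F)F)=[O:9])=[C:3]=[O:1].[C-:4]#[O+:8]`. The tert-butyl group stands on C2 and the trifluoromethyl group on C6. C6 is bonded to the ring oxygen O9, and C2 to the ketone carbon C3, which bears O1. C4 is bonded to O9 and C3 and bears O8.

Reading across the arrow, O9-C4 breaks and C4-C3 breaks, and C4 departs with O8 as `[C-]#[O+]`. O9-C6 rises to a double bond, C3-C2 rises to a double bond, C4-O8 rises to a triple bond, and C2-C6 drops to a single bond. The organic product is `CC(C)(C)C(=C=O)C(=O)C(F)(F)F`. The step drawn here, read from left to right, is a loss of carbon monoxide from a furan-2,3-dione to an alpha-oxoketene.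

How high is the saddle point of this step? Which kind of energy does a quoted barrier refer to, and from which minimum is it counted? For what comes, energies are given in electronic energy at ωB97M-V/def2-TZVP//B3LYP-D3(BJ)/def2-SVP in the gas phase, unless something else is named, and a barrier is counted from the reactant at its lowest located minimum.

The starting figure is a barrier in electronic energy above the reactant at its lowest located minimum at ωB97M-V/def2-TZVP//B3LYP-D3(BJ)/def2-SVP in the gas phase that comes to 33.5 kcal/mol. With the zero-point term included, the saddle point stands at a barrier in electronic energy with zero-point energy above the reactant at its lowest located minimum at ωB97M-V/def2-TZVP//B3LYP-D3(BJ)/def2-SVP in the gas phase that comes to 30.7 kcal/mol. Enthalpy is the next kind, and for it the calculation has a barrier in enthalpy above the reactant at its lowest located minimum at ωB97M-V/def2-TZVP//B3LYP-D3(BJ)/def2-SVP in the gas phase that comes to 31.4 kcal/mol.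

The free energy of activation is the difference in Gibbs free energy between the saddle point and the reactant, at a stated temperature and standard state. Here the calculation arrives at a barrier in free energy (harmonic, 1 atm) above the reactant at its lowest located minimum at ωB97M-V/def2-TZVP//B3LYP-D3(BJ)/def2-SVP in the gas phase that comes to 29.7 kcal/mol. Going from electronic energy to free energy (harmonic, 1 atm) at B3LYP-D3(BJ)/def2-SVP in the gas phase lowers the barrier, counted from the reactant at its lowest located minimum, by 3.8 kcal/mol. The treatment of the low modes comes next, with a barrier in free energy (low modes after Grimme, 1 atm) above the reactant at its lowest located minimum at ωB97M-V/def2-TZVP//B3LYP-D3(BJ)/def2-SVP in the gas phase that comes to 30.0 kcal/mol. The standard state is the remaining term. The harmonic treatment then gives a barrier in free energy (harmonic, 1 M) above the reactant at its lowest located minimum at ωB97M-V/def2-TZVP//B3LYP-D3(BJ)/def2-SVP in the gas phase that comes to 29.7 kcal/mol. The low-mode treatment stands at a barrier in free energy (low modes after Grimme, 1 M) above the reactant at its lowest located minimum at ωB97M-V/def2-TZVP//B3LYP-D3(BJ)/def2-SVP in the gas phase that comes to 30.0 kcal/mol.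

The left side of the arrow holds one molecule. A second zero is available to the count, and for it the calculation has a barrier in electronic energy above the minimum at the reactant end of the path at ωB97M-V/def2-TZVP//B3LYP-D3(BJ)/def2-SVP in the gas phase that comes to 33.5 kcal/mol.

Where does the step lead? The step has a reaction energy of 17.8 kcal/mol in electronic energy between the minima at the two ends of the path at B3LYP-D3(BJ)/def2-SVP in the gas phase. The same step shows a reaction energy of 10.9 kcal/mol in electronic energy between the minima at the two ends of the path at ωB97M-V/def2-TZVP//B3LYP-D3(BJ)/def2-SVP in the gas phase.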